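`Br[C:1]#[N+:9][O-:8].CS(=O)(=O)[C:2]#[N:6]`

Bromine sits on C1, the carbon end of the nitrile oxide `Br[C:1]#[N+:9][O-:8]`, and a methylsulfonyl group sits on C2, the carbon of the nitrile `CS(=O)(=O)[C:2]#[N:6]`; the product as drawn is `CS(=O)(=O)[c:2]1[o:8][n:9][c:1](Br)[n:6]1`. The step drawn here, read from left to right, is a 1,3-dipolar cycloaddition of a nitrile oxide to a nitrile. In the nitrile oxide the atoms run in an unbranched chain: bromine, C1, N9, O8. C1 is joined to N9 by a triple bond, N9 carries a formal positive charge, and O8, the terminal atom, carries a formal negative charge. In the nitrile, C2 is joined to N6 by a triple bond, and N6 is a terminal atom with no substituent. The neighbour of C2 is the sulfur atom of the sulfonyl group, which bears two doubly bonded oxygen atoms and a methyl group. Neither of these oxygen atoms takes part in the step; the reacting oxygen is O8. C1, which bears bromine, joins the nitrogen end of the nitrile, and O8 joins the carbon that bears the sulfonyl group. Two bonds form, C1-N6 and O8-C2, and no bond breaks. At the saddle point of this step the reacting atoms C1, N9, O8, C2 and N6 form a ring of five atoms. C1-N9 and N6-C2, triple bonds in the reactants, are ring bonds in the product. The product holds a new five-membered ring of O8, N9, C1, N6 and C2, in which bromine remains on C1 and the methylsulfonyl group on C2, with N6 between the two carbons; the formal charges on N9 and O8 are gone. The geometries come from B3LYP-D3(BJ)/def2-SVP; the barriers, electronic energies in the gas phase, count from the separated molecules. From B3LYP-D3(BJ)/def2-SVP to ωB97M-V/def2-TZVP this step's barrier goes from 4.5 kcal/mol to 8.7 kcal/mol: by +4.2 kcal/mol. Among the 32 steps of its class computed alike the median move is +3.8 kcal/mol; between +3.2 kcal/mol and +4.5 kcal/mol lie eight of ten: this step lies inside that span. What to allow for on a next step of this class computed alike: 0.7 kcal/mol around the barrier at B3LYP-D3(BJ)/def2-SVP with the class's median added, as in eight of ten or more of these steps. For this step the sum is 8.3 kcal/mol and the barrier at ωB97M-V/def2-TZVP 8.7 kcal/mol: 0.4 kcal/mol apart, within the allowance; taken as it is, the barrier at B3LYP-D3(BJ)/def2-SVP misses that at ωB97M-V/def2-TZVP by 4.2 kcal/mol; this step is one of the 32 steps counted.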